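The groups at the reacting atoms can be read directly from the structures as drawn: `O=c1o[cH:5][cH:6][cH:9][c:4]1F.C[C:1]#[C:2]C=O>>C[C:1]1=[C:2](C=O)[C@H:5]2OC(=O)[C@:4]1(F)[CH:9]=[CH:6]2`. The step drawn here, read from left to right, is a Diels-Alder reaction of a 2-pyrone with an alkyne. In the pyrone `O=c1o[cH:5][cH:6][cH:9][c:4]1F`, fluorine sits on C4, whose ring neighbours are C9 and the ring carbonyl carbon. C5, at the other end of the carbon stretch C4, C9, C6, C5, carries one hydrogen and is bonded to the ring oxygen. The second molecule, `C[C:1]#[C:2]C=O`, has a methyl group on C1 and an aldehyde group on C2. Two bonds form: C4-C1 joins the fluorine-bearing carbon to the methyl-bearing carbon, and C5-C2 joins the oxygen-bearing carbon to the aldehyde-bearing carbon. Within the pyrone ring, C4-C9 and C6-C5 each drop to a single bond and C9-C6 rises to a double bond, while the triple bond C1-C2 becomes a double bond. The product `C[C:1]1=[C:2](C=O)[C@@H:5]2[CH:6]=[CH:9][C@@:4]1(F)C(=O)O2` is a bicycle with C4 and C5 as bridgeheads, linked by three two-atom bridges: C9 and C6, C1 and C2, and the ring carbonyl carbon with the ring oxygen. One level serves throughout, B3LYP-D3(BJ)/def2-SVP, and the energies are electronic; no structure was relaxed in a solvent model: each such model acts on the gas-phase geometries as they are; the zero of every barrier is the separated molecules. This step's barrier stands at 11.7 kcal/mol in the gas phase and at 13.2 kcal/mol in a conductor-like polarizable continuum model of toluene, a shift of +1.5 kcal/mol with the change of medium. Looking at all 389 counted steps of this class, the shift of the barrier has +0.7 kcal/mol as its median and +0.3 kcal/mol to +1.2 kcal/mol as the span of eight in ten; this step, itself counted, lies above that span. Turning to a further step of this class, the class's rule gives that step's barrier in the conductor-like model of toluene as the one in the gas phase plus 0.7 kcal/mol; the margin that goes with the estimate is 0.5 kcal/mol, the span's greatest distance from the median; the margin tells how well the one medium's barrier can stand in for the other's, nothing on the continuum model's accuracy; with 0.5 kcal/mol of margin on 0.7 kcal/mol, eight cases of ten share the sign of the shift, while its size runs from +0.3 kcal/mol to +1.2 kcal/mol. Worked through for this step, 11.7 kcal/mol plus 0.7 kcal/mol equals 12.4 kcal/mol; the barrier computed in the conductor-like model of toluene is 13.2 kcal/mol, a distance of 0.8 kcal/mol, outside the margin; the barrier in the gas phase, left as it is, lies 1.5 kcal/mol from the value computed in the conductor-like model of toluene.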